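Question: for the step below, how high is the barrier, and how far does that number differ from one level of theory to another on the same structures?

As drawn in `C[C-:3](O)/[NH+:1]=[CH:7]\N.C[CH3:2]>>C[C:3](O)([NH:1][CH2:7]N)[CH2:2]C`, C3 carries a methyl group, a hydroxyl group and a formal negative charge, and it is bonded to N1. N1 carries one hydrogen and a formal positive charge and is double-bonded to C7, which carries one hydrogen and an amino group. The partner is ethane, with C2 as one of its carbons and H2 as a hydrogen on that carbon. In the product, C3 bears the methyl group, the hydroxyl group, N1 and an ethyl group, and C7 bears the amino group and the former H2 beside its original hydrogen; neither formal charge remains. Reading the two sides against each other, C3-C2 forms, C7-H2 forms, C2-H2 breaks, and C7-N1 drops to a single bond. All of this happens in the same step.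

The saddle point of this step and the minima on both sides were optimised at B3LYP-D3(BJ)/def2-SVP in gas phase. Every other level below is a single point on those structures. Two things are open. How high is the barrier at the level of the optimisation? What does each other level give for it, and what is the shift?

Unless something else is named, an energy here is an electronic energy at B3LYP-D3(BJ)/def2-SVP in the gas phase, and a barrier is counted from the separated molecules. The calculation gives a barrier of 30.1 kcal/mol in electronic energy above the separated molecules at B3LYP-D3(BJ)/def2-SVP in the gas phase.

The first single point keeps the basis set of the optimisation and leaves the dispersion term out. It comes to a barrier of 36.4 kcal/mol in electronic energy above the separated molecules at B3LYP/def2-SVP//B3LYP-D3(BJ)/def2-SVP in the gas phase. At B3LYP-D3(BJ)/def2-SVP, in electronic energy, the D3(BJ) dispersion term lowers the barrier, counted from the separated molecules, by 6.2 kcal/mol.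

Two further single points differ from the optimisation in functional and in basis set. One of them yields a barrier of 33.7 kcal/mol in electronic energy above the separated molecules at M06-2X/def2-TZVP//B3LYP-D3(BJ)/def2-SVP in the gas phase. Set against B3LYP-D3(BJ)/def2-SVP, M06-2X/def2-TZVP//B3LYP-D3(BJ)/def2-SVP raises the barrier, counted from the separated molecules, by 3.6 kcal/mol, both in electronic energy in the gas phase.

The other yields a barrier of 33.2 kcal/mol in electronic energy above the separated molecules at ωB97M-V/def2-TZVP//B3LYP-D3(BJ)/def2-SVP in the gas phase. Set against B3LYP-D3(BJ)/def2-SVP, ωB97M-V/def2-TZVP//B3LYP-D3(BJ)/def2-SVP raises the barrier, counted from the separated molecules, by 3.1 kcal/mol, both in electronic energy in the gas phase.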